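`C[C:7]1=[CH:5][C@H:4](C)[C:9](=[O:8])[CH2:3]1>>C[C:7](/[CH:5]=[CH:4]\C)=[CH2:3].[C-:9]#[O+:8]`

`C[C@@H:4]1[CH:5]=[C:7](C(F)(F)F)[CH2:3][C:9]1=[O:8]>>C/[CH:4]=[CH:5]\[C:7](C(F)(F)F)=[CH2:3].[C-:9]#[O+:8]`

The pair shown is made of two reactions of a single class: each time, from left to right as drawn, a cheletropic loss of carbon monoxide from a cyclic ketone to a diene.

Apart from the ketones' opposite configurations at C4, which do not affect the energies, one group is all that separates the two drawings: the methyl member carries a methyl group on C7, and the trifluoromethyl member carries a trifluoromethyl group on that carbon. On the left-hand side of each reaction stands one molecule, a ketone with a five-membered ring. On the right-hand side stand two molecules, an open-chain diene and carbon monoxide. The bond changes read alike for both members. Two bonds break, C4-C9 and C3-C9, and with them the ring is gone. C9 and O8 remain as carbon monoxide, where C9-O8 rises to a triple bond. C5-C7, a double bond on the left-hand side, drops to a single bond. The right-hand side has two double bonds that the left-hand side lacks: C4-C5 rises to a double bond, and so does C7-C3, which makes C3 a methylene end. The changed group sits directly on an atom whose bonds change. On the left-hand side, C7 is a ring carbon bonded to C3, and C3 is bonded to the carbonyl carbon C9. On the right-hand side, C7 is an inner carbon of the diene, between C3 and C5.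

Which member has the lower, that is the more negative, reaction energy is said only for differences above 1.0 kcal/mol; a reaction energy is, for both members, the difference between the separate, relaxed molecules of the two sides, left-hand side subtracted from right-hand side; what is compared throughout is the electronic reaction energy in the gas phase; the four numbers rest on the structures optimised at B3LYP-D3(BJ)/def2-SVP.

At B3LYP-D3(BJ)/def2-SVP the reaction energy of the methyl member is 32.1 kcal/mol and that of the trifluoromethyl member 31.3 kcal/mol: too close to call, the difference being 0.8 kcal/mol.

The reaction energies at ωB97M-V/def2-TZVP are 28.1 kcal/mol (the methyl member) and 26.4 kcal/mol (the trifluoromethyl member), so that the trifluoromethyl member lies 1.7 kcal/mol lower.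

The difference, the trifluoromethyl member's reaction energy less the methyl member's, is itself a reaction energy: that of a formal exchange, the trifluoromethyl member's reaction run forwards and the methyl member's run backwards.

The methyl member's reaction energy shifts by -4.0 kcal/mol between B3LYP-D3(BJ)/def2-SVP and ωB97M-V/def2-TZVP; the trifluoromethyl member's shifts by -4.9 kcal/mol; with its sign, the difference is -0.8 kcal/mol before and -1.7 kcal/mol after the change, 0.9 kcal/mol apart.

In this class, where 320 pairs of 264 reactions are counted, one reaction energy shifts by 4.5 kcal/mol and a pair's difference by 0.5 kcal/mol (median sizes); in eight pairs out of ten the difference changes by 1.1 kcal/mol at most; of 192 pairs with a lower member at B3LYP-D3(BJ)/def2-SVP, that member is still the lower at ωB97M-V/def2-TZVP in 148, the other one in none, and the call is too close in 44; this pair is one of the pairs counted for the class.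

Looking ahead to the next pair of this class, estimate the difference at ωB97M-V/def2-TZVP by the one at B3LYP-D3(BJ)/def2-SVP; eight times out of ten the two lie within 1.1 kcal/mol; of the 192 ranked pairs the ranking survives in 148; single reaction energies are shifted at least twice as much, 4.5 kcal/mol against 0.5 kcal/mol in the median; the counts compare one setting with the other and give no verdict on either level.

Held against that rule, this pair's difference changes by 0.9 kcal/mol, within the rule's 1.1 kcal/mol; at B3LYP-D3(BJ)/def2-SVP no lower member can be named, while at ωB97M-V/def2-TZVP the trifluoromethyl member lies lower.

How often such an estimate holds was counted on some computed cases of the class; for further cases it may hold less often.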